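`CC/[C:7](=[C:2](\C)[CH-:10][N+:3]#[C:1]C)[CH3:5]`

The bond to break is H5-C5 and the bond to make is H5-C1, in this step as drawn: `CC/[C:7](=[C:2](\C)[CH-:10][N+:3]#[C:1]C)[CH3:5]>>CC[C:7](/[C:2](C)=[CH:10]\[N:3]=[CH:1]\C)=[CH2:5]`. On the left, H5 sits on C5, a methyl carbon attached to C7. C7 also carries an ethyl group and is double-bonded to C2. C2 holds a second methyl group and C10, and C10 bears the formal negative charge. Next along comes N3 with the formal positive charge, triple-bonded to C1, and C1 carries the last methyl group. Walk the chain from C5 through C7, C2, C10 and N3 to C1, and you count six heavy atoms, with H5 leaving one end and arriving at the other. On the right, the drawing has no formal charges. C5-C7 rises to a double bond, C7-C2 drops to a single bond, C2-C10 rises to a double bond, and N3-C1 drops to a double bond. The step drawn here, read from left to right, is a [1,6] shift of hydrogen from a methyl group, cis to the dipole on the far carbon of the vinyl group, to the nitrile carbon of a C-vinyl nitrile ylide, giving a 2-azatriene.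

A synthetic chemist wants one number from this, but there are several to sort out. How high is the saddle point? From which structure does the count begin? How far does the figure move when other methods are applied to the same structures? And where does the step end up?

Before any figure, the ground rules: here the level is ωB97M-V/def2-TZVP//B3LYP-D3(BJ)/def2-SVP in the gas phase, energies are told in electronic energy and a barrier is measured from the reactant at its lowest located minimum, save where something else is named. For the main number, the calculation gives a barrier of 15.0 kcal/mol above the reactant at its lowest located minimum, in electronic energy at ωB97M-V/def2-TZVP//B3LYP-D3(BJ)/def2-SVP in the gas phase.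

Now the starting point. The path has its own minimum on the reactant side, and that structure is a zero in its own right. Taken that way, the same saddle point stands at a barrier of 13.7 kcal/mol above the minimum at the reactant end of the path, in electronic energy at ωB97M-V/def2-TZVP//B3LYP-D3(BJ)/def2-SVP in the gas phase.

Then comes the choice of method. Keeping the structures of the saddle point and of the minima on both sides as B3LYP-D3(BJ)/def2-SVP gave them, the barrier in electronic energy above the reactant at its lowest located minimum in the gas phase is 12.3 kcal/mol at B3LYP-D3(BJ)/def2-SVP, 14.3 kcal/mol at M06-2X/6-31G(d), 16.1 kcal/mol at M06-2X/def2-TZVP, 12.8 kcal/mol at ωB97X-D/def2-SVP and 15.0 kcal/mol at ωB97M-V/def2-TZVP. Each of these can be set beside the method that built the geometries, and three such pairings are on hand. Beginning with one of them, in electronic energy in the gas phase, the change from B3LYP-D3(BJ)/def2-SVP to M06-2X/6-31G(d)//B3LYP-D3(BJ)/def2-SVP raises the barrier, counted from the reactant at its lowest located minimum, by 2.0 kcal/mol. Again with the same structures, in electronic energy in the gas phase, the change from B3LYP-D3(BJ)/def2-SVP to M06-2X/def2-TZVP//B3LYP-D3(BJ)/def2-SVP raises the barrier, counted from the reactant at its lowest located minimum, by 3.8 kcal/mol. Third, and still on those structures, in electronic energy in the gas phase, the change from B3LYP-D3(BJ)/def2-SVP to ωB97X-D/def2-SVP//B3LYP-D3(BJ)/def2-SVP moves the barrier, counted from the reactant at its lowest located minimum, by 0.5 kcal/mol: the two values count as about the same.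

Last comes the far end of the path, where the former H5 sits on C1. The step has a reaction energy that comes to -23.7 kcal/mol between the minima at the two ends of the path, in electronic energy at ωB97M-V/def2-TZVP//B3LYP-D3(BJ)/def2-SVP in the gas phase. The calculation also gives a reaction energy that comes to -18.3 kcal/mol between the minima at the two ends of the path, in electronic energy at B3LYP-D3(BJ)/def2-SVP in the gas phase.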